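`COC(=O)C[C:8]#[N+:2][S-:6].c1csc([CH:7]=[CH2:1])n1`

What becomes of the bonds C8-C1, S6-C7, C8-N2 and C1-C7 in `COC(=O)C[C:8]#[N+:2][S-:6].c1csc([CH:7]=[CH2:1])n1>>COC(=O)C[C:8]1=[N:2][S:6][C@H:7](c2nccs2)[CH2:1]1`, and what barrier does the calculation give for this step? As drawn, from left to right, this step is a 1,3-dipolar cycloaddition of a nitrile sulfide to an alkene. Two bonds are made: C8-C1 forms and S6-C7 forms. The other two bonds stay in place with a reduced order: C8-N2 drops from a triple to a double bond, and C1-C7 drops to a single bond. No bond breaks as drawn. The nitrile sulfide `COC(=O)C[C:8]#[N+:2][S-:6]` is a linear chain of three reacting atoms. S6 carries a formal negative charge, N2 carries a formal positive charge, and N2 is joined to C8 by the triple bond. C8 bears a methylene group, and that methylene group carries a methyl ester. The alkene `[CH2:1]=[CH:7]c1nccs1` has a terminal double bond. C1 is its methylene end, with two hydrogens. C7 is the other alkene carbon, with one hydrogen and a thiazole ring, attached through the ring carbon that lies between sulfur and nitrogen. The two ends of the nitrile sulfide are C8 and S6, and the two alkene carbons are C1 and C7. C8 joins C1 and S6 joins C7, so the sulfur end bonds to the carbon that bears the thiazole ring. The product `COC(=O)C[C:8]1=[N:2][S:6][C@H:7](c2nccs2)[CH2:1]1` has a new five-membered ring of C8, N2, S6, C7 and C1, and it carries no formal charges. C8 bears the ester side chain in this ring, and C7 is a stereocentre, drawn with one configuration, bearing the thiazole ring. Both barriers are electronic energies in the gas phase, counted from the complex of the two partners, on geometries from B3LYP-D3(BJ)/def2-SVP. The two molecules first bind to a complex that lies 7.9 kcal/mol below them at B3LYP-D3(BJ)/def2-SVP; the saddle point lies above that complex and 0.7 kcal/mol below the separated molecules: hence the barriers here count from the complex. The depth of the complex is no sharp number here: in a double-zeta basis close partners borrow each other's basis functions, and that lowers both the complex and the transition state by a few kcal/mol against the separated molecules. Between B3LYP-D3(BJ)/def2-SVP and B3LYP-D3(BJ)/def2-TZVP this step's barrier moves by +0.7 kcal/mol: from 7.2 kcal/mol to 7.9 kcal/mol. The 667 steps of its class computed alike show +0.7 kcal/mol in the median for that change, eight of ten between +0.1 kcal/mol and +1.1 kcal/mol: this step lies inside that span. What to allow for on a next step of this class computed alike: 0.6 kcal/mol around the barrier at B3LYP-D3(BJ)/def2-SVP with the class's median added, as in eight of ten or more of these steps. For this step the sum is 7.9 kcal/mol and the barrier at B3LYP-D3(BJ)/def2-TZVP 7.9 kcal/mol: 0.0 kcal/mol apart, within the allowance; taken as it is, the barrier at B3LYP-D3(BJ)/def2-SVP misses that at B3LYP-D3(BJ)/def2-TZVP by 0.7 kcal/mol; this step is one of the 667 steps counted.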